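`C/[N:9]=[CH:7]/[CH:6]=[CH:8]\[O:2][Si:1](C)(C)C(F)F`

Si1 carries two methyl groups and a difluoromethyl group, and its remaining bond runs to O2. O2 is attached to C8, a carbon of a carbon-carbon double bond, and N9, which bears a methyl group, is the nitrogen of an imine at C7. The step as drawn is `C/[N:9]=[CH:7]/[CH:6]=[CH:8]\[O:2][Si:1](C)(C)C(F)F>>C[N:9](/[CH:7]=[CH:6]\[CH:8]=[O:2])[Si:1](C)(C)C(F)F`. As drawn, from left to right, this step is a 1,5-shift of a silyl group from oxygen to nitrogen. The reactant is an open chain, running O2, C8, C6, C7, N9, with a silyl ether at one end and an imine at the other; C6, C7 and C8 each bear one hydrogen. The product is an aldehyde: C8 is the carbonyl carbon, with O2 as its oxygen, and it is joined through C6 to C7, which is attached to N9. N9 in the product is a neutral nitrogen with three single bonds, to the methyl group, to C7 and to Si1. On the product side N9-Si1 is a new bond, and O2-Si1 is gone. N9-C7 drops to a single bond, and C7-C6 rises to a double bond. C6-C8 drops to a single bond, and C8-O2 rises to a double bond. The geometries come from B3LYP-D3(BJ)/def2-SVP and stay the same at both levels; the comparison is of electronic energies in the gas phase; each reaction energy is taken between the reactant and the product, each at its lowest located minimum. This step's reaction energy reads 5.6 kcal/mol at M06-2X/def2-TZVP and 5.1 kcal/mol at ωB97M-V/def2-TZVP, a shift of -0.5 kcal/mol. Over 66 counted steps of this class, the median shift is -1.4 kcal/mol, with eight of ten between -2.1 kcal/mol and -0.7 kcal/mol; this step, one of those counted, lies over that span. For a further step in this class, take 1.4 kcal/mol off the value at M06-2X/def2-TZVP, and the result estimates that step's reaction energy at ωB97M-V/def2-TZVP; 0.7 kcal/mol is the margin, that span's farthest reach from its median; the margin is on the shift between the two levels alone, not on how accurate either level is. This step by the rule: 5.6 kcal/mol less 1.4 kcal/mol comes to 4.2 kcal/mol, where ωB97M-V/def2-TZVP gives 5.1 kcal/mol; the difference, 0.9 kcal/mol, is outside the margin.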